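Which bonds have to be made and which have to go, and between which atoms? Read them off the reaction as drawn: `C[N-:5][N+:9]#[C:8]C(F)(F)F.COC[N:7]=[CH2:2]>>COC[N:7]1[C:8](C(F)(F)F)=[N:9][N:5](C)[CH2:2]1`. The step drawn here, read from left to right, is a 1,3-dipolar cycloaddition of a nitrile imine to an imine.

Two bonds form: C8-N7 and N5-C2. What is gone on the product side? No pair of atoms comes apart here; you lose bond multiplicity instead. C8-N9 is a triple bond on the left and drops to a double bond on the right, and N7-C2 drops to a single bond.

Now look at what sits at those atoms. In the nitrile imine, N5 carries the formal negative charge and a methyl group, N9 carries the formal positive charge, and C8 bears a trifluoromethyl group. In the imine, C2 is a methylene end, and N7 bears a methoxymethyl group. And on the right? You have one neutral molecule with a five-membered ring, running N7, C8, N9, N5, C2 and back to N7. Each ring atom N7 and N5 now has three single bonds, and C2 is a methylene between them.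

Both levels are run on one set of geometries, from B3LYP-D3(BJ)/def2-SVP; reaction energies are differences between the separate, relaxed molecules of the two sides; the comparison is of electronic energies in the gas phase. This step's reaction energy is -67.1 kcal/mol at B3LYP-D3(BJ)/def2-SVP and -68.9 kcal/mol at ωB97M-V/def2-TZVP; the shift is -1.8 kcal/mol. For this class (49 counted steps), the shift has a median of -3.0 kcal/mol, eight of ten from -4.9 kcal/mol to -1.7 kcal/mol; this step is among those counted and lies inside that span. For a further step of this class, take 3.0 kcal/mol off its reaction energy at B3LYP-D3(BJ)/def2-SVP to estimate the one at ωB97M-V/def2-TZVP, allowing 1.9 kcal/mol, as far as that span reaches from the median; the margin is on the shift between the two levels alone, not on how accurate either level is. Applied to this step, the rule turns -67.1 kcal/mol into -70.1 kcal/mol (less 3.0 kcal/mol); the value computed at ωB97M-V/def2-TZVP is -68.9 kcal/mol; 1.2 kcal/mol apart, inside the margin.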